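Question: which bonds change in the reaction below, and how high is its barrier?

As drawn, the reaction is `[N-:5]=[N+:7]=[O:6].O=C1C=CC(=O)N1C[CH:2]=[CH2:8]>>O=C1C=CC(=O)N1C[C@H:2]1[O:6][N:7]=[N:5][CH2:8]1`.

As drawn, from left to right, this step is a 1,3-dipolar cycloaddition of nitrous oxide to an alkene.

On the alkene, C2 carries one hydrogen and a methylene group that links it to the ring nitrogen of an imide, and C8 is a methylene end with two hydrogens. The imide ring holds two carbonyl groups, one on each side of its nitrogen, and a carbon-carbon double bond of its own between those carbonyl carbons. None of these ring atoms bears a label, and the ring is drawn the same on both sides of the arrow. One methylene carbon therefore stands between the imide nitrogen and the reacting atom C2.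

The other molecule is a chain of three atoms, N5, N7 and O6, joined by two double bonds and carrying no hydrogen and no substituent. N5, at one end, has a formal negative charge; N7, in the middle, has a formal positive charge; O6, at the other end, has no formal charge. The two end atoms, N5 and O6, are the ones that bond to the alkene carbons.

Two bonds form in this step. O6-C2 forms at the alkene carbon that carries the linker, and N5-C8 forms at the methylene end. C2-C8 drops to a single bond, and O6-N7 drops to a single bond. A double bond joins N5 and N7 as drawn on both sides of the arrow.

The product has a new ring that runs C2, O6, N7, N5, C8 and carries the imide on its linker at C2. It has no formal charges, and C2 is now a stereocentre, bearing O6, C8, its hydrogen and the linker.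

B3LYP-D3(BJ)/def2-SVP for energies, geometries and harmonic frequencies alike, ideal gases at 298.15 K and 1 atm each; in this class two molecules meet at the saddle point, and barriers count from the separated molecules.

From electronic to Gibbs free energy a barrier adds three changes: zero-point energy, thermal enthalpy, and entropy times minus the temperature.

21.7 kcal/mol in electronic energy, 33.8 kcal/mol in free energy: a correction of +12.1 kcal/mol.

The entropy term alone comes to +11.8 kcal/mol: at the saddle point two molecules move as one unit, and free motion has turned into vibration.

In the 76 reactions counted for this class the median correction is +12.0 kcal/mol, four in five from +11.7 kcal/mol to +12.3 kcal/mol; here it lies inside that range.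

Adding 12.0 kcal/mol to the electronic barrier of each of these reactions gave the one in free energy to within 0.3 kcal/mol in at least four cases in five: the margin to keep.

Here: 33.7 kcal/mol by the sum, 33.8 kcal/mol by the calculation: 0.1 kcal/mol apart, inside the margin.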